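What does it take to join the two methylene ends of this chain into one ring, and where on the path does the new bond stand at the saddle point?

The step as drawn is `C[C:10](=[CH2:4])/[CH:7]=[CH:6]\[CH:3]=[CH:5]/[C:8](C1CC1)=[CH2:2]>>C/[C:10]1=[CH:7]/[CH:6]=[CH:3]\[CH:5]=[C:8](\C2CC2)[CH2:2][CH2:4]1`.

Which bonds have to change? Read along the chain from one end: C4 is double-bonded to C10, C10 is singly bonded to C7, C7 is double-bonded to C6, C6 is singly bonded to C3, C3 is double-bonded to C5, C5 is singly bonded to C8, and C8 is double-bonded to C2. One bond forms, C4-C2, and the drawing shows no bond that breaks. C10-C7, C6-C3 and C5-C8 rise to double bonds. C4-C10, C7-C6, C3-C5 and C8-C2 drop to single bonds. The product is drawn with an eight-membered ring.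

Which groups stand near the reacting atoms? Beyond the chain, C4 and C2 carry hydrogens alone. A methyl group sits on C10 and a cyclopropyl group on C8, each one atom in from a reacting end.

What kind of step is this?

The step drawn here, read from left to right, is an 8 pi electrocyclic ring closure of an octatetraene.

The overall barrier would be counted from the lowest conformer of the tetraene; the reactant end of the computed path is a coiled form of the chain that lies above that conformer, so the small height over that end is not the overall barrier of the reaction.

How close are the two ends at the saddle point? The optimised transition state has a C4-C2 distance of 2.35 Å at the transition state, set against a C4-C2 distance of 1.53 Å at the product end of the path.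

How far has the new bond come there? Bond orders are Wiberg bond orders in the IAO basis and charges are IAO charges, at B3LYP-D3(BJ)/def2-SVP. The calculation finds a bond order of 0.28 for C4-C2 at the transition state, and C4-C2 stands at 24% of its change in bond order. The transition state is early.

What has happened meanwhile along the chain between the ends? The three links that end up double stand at a bond order of 1.28 for C10-C7 at the transition state, a bond order of 1.31 for C6-C3 and a bond order of 1.27 for C5-C8. The two links beside the reacting ends show a bond order of 1.55 for C4-C10 and a bond order of 1.53 for C8-C2.

Does one methylene end give electrons to the other as they meet? The carbon on the methyl side shows a charge of -0.27 e on C4 at the reactant end of the path and a charge of -0.25 e on C4 at the transition state. Its partner on the cyclopropyl side shows a charge of -0.27 e on C2 at the reactant end of the path and a charge of -0.26 e on C2 at the transition state.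

How high is the climb? What follows is electronic energy at ωB97M-V/def2-TZVP on geometries from B3LYP-D3(BJ)/def2-SVP in the gas phase, with each barrier counted from the minimum at the reactant end of the path, wherever nothing else is named. For this ring closure the computed value is a barrier of 5.3 kcal/mol at ωB97M-V/def2-TZVP//B3LYP-D3(BJ)/def2-SVP in the gas phase, in electronic energy, above the minimum at the reactant end of the path.

Where does the step end? The closed ring `C/C1=C/C=C\C=C(\C2CC2)CC1` stands at a reaction energy of -27.0 kcal/mol at ωB97M-V/def2-TZVP//B3LYP-D3(BJ)/def2-SVP in the gas phase, in electronic energy, between the minima at the two ends of the path.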